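How high is the barrier for this step? I begin with the drawing. `[CuH:5]<-1<-2(<-[P:4](C)(CCC[P]1(C)C)C)<-[CH:1](CS[C@@H](C1c3cc(ccc3NC(C=1)(C)C)-c1ccccc1OC)C)=[CH2:3]2>>[Cu:5]<-1([C@H:1]([CH3:3])CS[C@H](C)C2c3cc(ccc3NC(C)(C=2)C)-c2ccccc2OC)<-[P:4](C)(C)CCC[P]1(C)C`. Behind the geometries and energies stands OrbMol v2 (a neural network potential); OrbMol v2 imitates ωB97M-V/def2-TZVPD, and a small network trained at this level on similar steps corrected energies and geometries alike. I read the metal first. Cu5 holds H5 and the alkene C1-C3, side-on. In the starting complex Cu5 bears bis(dimethylphosphino)propane, with P4 as one of its phosphorus atoms on the metal. C1 carries a sulfur-linked arm that ends in a fused ring system bearing a methoxyphenyl group. That arm takes no part in the change. Now I look at what moves. What happens here is the shift of a hydride from copper to the end carbon of a bound alkene. In the drawing C3-H5 forms while Cu5-H5 and Cu5-C3 break. In the end drawing Cu5 stays on C1, and C3 is a methyl group on C1.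

The drawing leaves questions open. Which way round does the alkene add? The drawing set the direction of addition, the calculation did not choose it, and the direction that puts Cu5 on C3 is not told here. Does the hydride reach for another group of the molecule first? Whether the hydride would take another group of the molecule first was not examined. Which spin state do I take? All three points were treated as singlets.

Next I walk the shape from start to end, and I follow H5 first. Cu5-H5 is 1.59 Å at the outset and 1.60 Å at the top. At the top C3-H5 is 1.69 Å, at the finish 1.09 Å. Then I turn to the carbons. Cu5-C3 goes from 2.13 Å at the outset to 2.07 Å at the top and to 2.96 Å at the finish. C1-C3 runs from 1.37 Å at the outset to 1.42 Å at the top and to 1.54 Å at the finish. At the finish Cu5-C1 is 2.01 Å. Cu5-P4 is 2.27 Å at the top and 2.29 Å at the finish.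

Now I can answer the opening question. Gas-phase electronic energy is meant, counted from the starting form. This step has a 7.8 kcal/mol barrier. The path started from one starting conformer. The step ends 20.2 kcal/mol below its start. Electronic energies include no zero-point energy, while a hydrogen moves in this step.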